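`COC[CH2:8][S:6][S@:9](C(C)C)=[O:5]`

The ring in which the bonds change holds five atoms at the saddle point: H8, C8, S6, S9 and O5. The reaction as drawn is `COC[CH2:8][S:6][S@:9](C(C)C)=[O:5]>>COC[CH:8]=[S:6].CC(C)[S:9][OH:5]`.

What can the drawing settle? On the left, C8 carries H8, is joined to the methoxymethyl group and is bonded to S6. S6 is bonded to S9, and S9 carries the isopropyl group and a double bond to O5. On the right there are two molecules. H8-O5 forms as a new bond, while H8-C8 breaks and S6-S9 breaks. C8-S6 rises to a double bond, and S9-O5 drops to a single bond. S9 ends up carrying the isopropyl group and O5, and O5 carries the former H8.

As drawn, from left to right, this step is a syn elimination of a thiosulfinate over five centres, giving a thiocarbonyl compound and a sulfenic acid.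

The drawing names the bonds and gives no energy. Where do the energies come from? The saddle point and the minima on both sides were optimised at B3LYP-D3(BJ)/def2-SVP, and every other level in this text is a single point on those geometries. Here the level is B3LYP-D3(BJ)/def2-SVP in the gas phase, energies are told in electronic energy and a barrier is measured from the reactant at its lowest located minimum, save where something else is named.

Two questions are open. What does each of the other levels do to the barrier of this one saddle point, and what does each do to the energy between the two sides?

The barrier comes first, and the shift from the geometry's own level is the quantity to look at. One pair of levels uses a single functional with two basis sets. With B3LYP-D3(BJ)/def2-SVP as the reference, M06-2X/6-31G(d)//B3LYP-D3(BJ)/def2-SVP gives a barrier, counted from the reactant at its lowest located minimum, that is 4.3 kcal/mol higher, in electronic energy in the gas phase. With B3LYP-D3(BJ)/def2-SVP as the reference, M06-2X/def2-TZVP//B3LYP-D3(BJ)/def2-SVP gives a barrier, counted from the reactant at its lowest located minimum, that is 8.4 kcal/mol higher, in electronic energy in the gas phase.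

A second pair uses another functional, again with two basis sets. With B3LYP-D3(BJ)/def2-SVP as the reference, PBE0-D3(BJ)/def2-SVP//B3LYP-D3(BJ)/def2-SVP moves the barrier, counted from the reactant at its lowest located minimum, by no more than 0.2 kcal/mol, in electronic energy in the gas phase: the two values count as about the same. With B3LYP-D3(BJ)/def2-SVP as the reference, PBE0-D3(BJ)/def2-TZVP//B3LYP-D3(BJ)/def2-SVP gives a barrier, counted from the reactant at its lowest located minimum, that is 6.9 kcal/mol higher, in electronic energy in the gas phase.

What, then, are the barriers themselves? Taken level by level, in the same order and starting from the geometry's own level, one set of structures, the saddle point and the minima on both sides as optimised at B3LYP-D3(BJ)/def2-SVP, gives a barrier in electronic energy above the reactant at its lowest located minimum in the gas phase of 18.5 kcal/mol at B3LYP-D3(BJ)/def2-SVP, 22.8 kcal/mol at M06-2X/6-31G(d), 26.9 kcal/mol at M06-2X/def2-TZVP, 18.7 kcal/mol at PBE0-D3(BJ)/def2-SVP and 25.4 kcal/mol at PBE0-D3(BJ)/def2-TZVP.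

Now the two ends of the path. On one side stands `COCCS[S@@](=O)C(C)C`, on the other `COCC=S` and `CC(C)SO` as separate molecules. How far apart do the two sides lie at each level? The geometry's own level comes to a reaction energy of 21.0 kcal/mol in electronic energy between the separate, relaxed molecules of the two sides at B3LYP-D3(BJ)/def2-SVP in the gas phase. The first pair of levels comes to a reaction energy of 18.0 kcal/mol in electronic energy between the separate, relaxed molecules of the two sides at M06-2X/6-31G(d)//B3LYP-D3(BJ)/def2-SVP in the gas phase, and then to a reaction energy of 22.7 kcal/mol in electronic energy between the separate, relaxed molecules of the two sides at M06-2X/def2-TZVP//B3LYP-D3(BJ)/def2-SVP in the gas phase. The second pair comes to a reaction energy of 23.5 kcal/mol in electronic energy between the separate, relaxed molecules of the two sides at PBE0-D3(BJ)/def2-SVP//B3LYP-D3(BJ)/def2-SVP in the gas phase, and then to a reaction energy of 29.4 kcal/mol in electronic energy between the separate, relaxed molecules of the two sides at PBE0-D3(BJ)/def2-TZVP//B3LYP-D3(BJ)/def2-SVP in the gas phase.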